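At the reactant end of the path stands `[SiH2-:3][SH+:5]C1(C2CCC2)CC1`, a structure with formal charges on two neighbouring atoms. S5 carries the positive charge and is bonded to three atoms: Si3, H5 and a carbon of a cyclopropane ring. Si3 carries the negative charge and, besides S5, holds two hydrogens. That ring carbon has four neighbours: S5, the two methylene carbons of its own ring and a carbon of a cyclobutane ring. The carbon skeleton is therefore a three-membered ring joined by one single bond to a four-membered ring. H5 is the one hydrogen on sulfur.

The drawn step is `C1CC(C2([S@H+:5][SiH2-:3])CC2)C1>>C1CC(C2([S:5][SiH3:3])CC2)C1`. The step drawn here, read from left to right, is a shift of a hydrogen from sulfur to silicon in the Lewis adduct of a silylene with a single thiol molecule, the second half of the insertion into the S-H bond, computed in the gas phase. Comparing the two sides gives the bonds that must change: Si3-H5 forms and S5-H5 breaks. H5 therefore moves from S5 to Si3, and neither ring takes part in the change as drawn. On the right-hand side the formal charges are gone: S5 has two neighbours, Si3 and the ring carbon, and Si3 holds three hydrogens beside S5. The drawing alone leaves open the place of the transition state on the path, the height of the climb and the state of the two bonds there.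

Two conventions apply from here on. Charges are IAO charges and bond orders are Wiberg bond orders in the IAO basis. Energies are given in electronic energy at B3LYP-D3(BJ)/def2-SVP in the gas phase and a barrier is counted from the minimum at the reactant end of the path, unless something else is named. In the calculation, the path runs in one stage. The calculation follows H5 through its distances and bond orders to Si3 and S5: at 9% of the stretch of the path in which the bonds change, the electronic energy at B3LYP-D3(BJ)/def2-SVP in the gas phase is 9.8 kcal/mol above the minimum at the reactant end of the path, with Si3-H5 at 2.21 Å (bond order 0.08), S5-H5 at 1.37 Å (0.88).

Where does the transition state lie? The transition state lies at 64% of the stretch of the path in which the bonds change. How high does the climb reach? The computed climb is a 13.8 kcal/mol barrier at B3LYP-D3(BJ)/def2-SVP in the gas phase, in electronic energy, above the minimum at the reactant end of the path, beside an 18.6 kcal/mol barrier at ωB97M-V/def2-TZVP//B3LYP-D3(BJ)/def2-SVP in the gas phase, in electronic energy, above the minimum at the reactant end of the path. Si3-H5 and S5-H5 are again the bonds to read: at 64% of the stretch of the path in which the bonds change, the electronic energy at B3LYP-D3(BJ)/def2-SVP in the gas phase is 13.8 kcal/mol above the minimum at the reactant end of the path, with Si3-H5 at 1.63 Å (bond order 0.57), S5-H5 at 1.66 Å (0.40). At 64% of that stretch the path is not yet at its end: the energy there lies 59.0 kcal/mol above the minimum at the product end of the path. The calculation gives a reaction energy of -45.2 kcal/mol at B3LYP-D3(BJ)/def2-SVP in the gas phase, in electronic energy, between the minima at the two ends of the path.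

How far have the two drawn bonds changed at the transition state? At the transition state the two forming and breaking bonds stand, on average, at 61% of their change in bond order; under 40% counts as early and over 60% as late, so it is late; the per cent of the stretch measures something else, the place on the way.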